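`CCO[C:3]([O:2][CH2:9][CH:8]=[CH2:6])=[CH2:1]`

Two bonds carry the step: C1-C6 forms and O2-C9 breaks. In the reactant `CCO[C:3]([O:2][CH2:9][CH:8]=[CH2:6])=[CH2:1]`, C3 bears the ethoxy oxygen, the methylene carbon C1 and the oxygen O2, and O2 is joined through C9 and C8 to the terminal carbon C6. Along this chain of six atoms the remaining bonds change as well. C3-O2 rises to a double bond and C9-C8 rises to a double bond, while C1-C3 drops to a single bond and C8-C6 drops to a single bond. The product `CCO[C:3](=[O:2])[CH2:1][CH2:6][CH:8]=[CH2:9]` is therefore an ethyl ester with a terminal alkene at the other end of its chain. At the transition state the reacting atoms form a ring of six atoms in a boat shape. How high does this saddle point lie, and how does the answer depend on the kind of energy in which it is quoted? A convention is needed at this point: the level is ωB97M-V/def2-TZVP//B3LYP-D3(BJ)/def2-SVP in the gas phase and the energies are given in electronic energy, unless something else is named; a barrier is counted from the reactant at its lowest located minimum. For the bare saddle point the calculation finds a barrier in electronic energy above the reactant at its lowest located minimum at ωB97M-V/def2-TZVP//B3LYP-D3(BJ)/def2-SVP in the gas phase that comes to 27.6 kcal/mol. The same saddle point can be quoted in other kinds of energy, taken here one by one. With the vibrational ground state counted in, going from electronic energy to electronic energy with zero-point energy at B3LYP-D3(BJ)/def2-SVP in the gas phase lowers the barrier, counted from the reactant at its lowest located minimum, by 1.3 kcal/mol. The resulting value is a barrier in electronic energy with zero-point energy above the reactant at its lowest located minimum at ωB97M-V/def2-TZVP//B3LYP-D3(BJ)/def2-SVP in the gas phase that comes to 26.3 kcal/mol. The enthalpy of activation is the difference in enthalpy between the transition state and the reactant, that is, the electronic energy difference together with the zero-point and thermal contributions at the chosen temperature. For this quantity, going from electronic energy to enthalpy at B3LYP-D3(BJ)/def2-SVP in the gas phase lowers the barrier, counted from the reactant at its lowest located minimum, by 1.7 kcal/mol. The computed result is a barrier in enthalpy above the reactant at its lowest located minimum at ωB97M-V/def2-TZVP//B3LYP-D3(BJ)/def2-SVP in the gas phase that comes to 26.0 kcal/mol. What does the free energy do to the number? In the harmonic treatment, going from electronic energy to free energy (harmonic, 1 atm) at B3LYP-D3(BJ)/def2-SVP in the gas phase moves the barrier, counted from the reactant at its lowest located minimum, by 0.4 kcal/mol, which counts as about the same. The optimised structures then yield a barrier in free energy (harmonic, 1 atm) above the reactant at its lowest located minimum at ωB97M-V/def2-TZVP//B3LYP-D3(BJ)/def2-SVP in the gas phase that comes to 27.2 kcal/mol. Does the treatment of the low modes matter? With that treatment changed, the step has a barrier in free energy (low modes after Grimme, 1 atm) above the reactant at its lowest located minimum at ωB97M-V/def2-TZVP//B3LYP-D3(BJ)/def2-SVP in the gas phase that comes to 26.9 kcal/mol. The standard state remains to be asked about. Here the harmonic evaluation leads to a barrier in free energy (harmonic, 1 M) above the reactant at its lowest located minimum at ωB97M-V/def2-TZVP//B3LYP-D3(BJ)/def2-SVP in the gas phase that comes to 27.2 kcal/mol.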